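`FC(F)(F)[C:6]1=[C:5](c2ccccn2)[CH2:9][C:2](=[O:1])[CH2:3]1`

The bonds to be made and broken in this step all lie among the labelled atoms O1, C2, C3, C5, C6 and C9 of the reaction `FC(F)(F)[C:6]1=[C:5](c2ccccn2)[CH2:9][C:2](=[O:1])[CH2:3]1>>[O+:1]#[C-:2].FC(F)(F)[C:6]([C:5](c1ccccn1)=[CH2:9])=[CH2:3]`. As drawn, from left to right, this step is a cheletropic loss of carbon monoxide from a cyclic ketone to a diene. The reactant, `[O:1]=[C:2]1[CH2:9][C:5](c2ccccn2)=[C:6](C(F)(F)F)[CH2:3]1`, is a five-membered carbon ring with the atoms C2, C3, C6, C5 and C9 in that order around it. C2 is the carbonyl carbon, double-bonded to O1, and it stands between two methylene groups, C3 and C9. Opposite C2 lies the ring's double bond, C5-C6. C3 is bonded to C6, and C9 is bonded to C5. C5 carries a pyridine ring, attached through the pyridine carbon next to the ring nitrogen. C6 carries a trifluoromethyl group. Neither of these two groups stands on a carbon bonded to C2: a methylene group lies between each of them and the carbonyl carbon. Two bonds break, C9-C2 and C3-C2, both at the carbonyl carbon, and the drawing shows no new bond between atoms that were apart. C2 and O1 end up as `[C-:2]#[O+:1]`, carbon monoxide, where C2-O1 is drawn as a triple bond in place of the double bond of the ketone. C9-C5 rises to a double bond, C6-C3 rises to a double bond, and C5-C6 drops to a single bond. The remaining carbons make up the open chain `[CH2:9]=[C:5]([C:6](=[CH2:3])C(F)(F)F)c1ccccn1`, in which C9 and C3 are methylene ends and the single bond C5-C6 links the two new double bonds. The pyridine ring stays on C5 and the trifluoromethyl group stays on C6. In this class one molecule passes through the saddle point; level, geometries and harmonic frequencies: B3LYP-D3(BJ)/def2-SVP, gas phase; both barriers count from the reactant at its lowest located minimum. Added here is the change in zero-point energy, the energy that a molecule's vibrations keep even at absolute zero. This reaction's barrier: 55.5 kcal/mol in electronic energy, 53.2 kcal/mol with zero-point energy; the correction is -2.3 kcal/mol. In the 383 reactions counted for this class the median correction is -2.5 kcal/mol, four in five from -2.8 kcal/mol to -2.3 kcal/mol. Taking 2.5 kcal/mol off the electronic barrier of each of these reactions gave the one with zero-point energy to within 0.3 kcal/mol in at least four cases in five: the margin to keep. Here: 55.5 kcal/mol less 2.5 kcal/mol leaves 53.0 kcal/mol, against 53.2 kcal/mol computed: 0.2 kcal/mol apart, inside the margin.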